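The case under discussion is drawn as `CC(=O)/[CH:5]=[CH:6]/[CH:1]=[CH2:8].COC(=O)C[CH:7]=[O:9]>>COC(=O)C[C@H:7]1[C@H:5](C(C)=O)[CH:6]=[CH:1][CH2:8][O:9]1`. In the first molecule a carbonyl group sits directly on C5, and C8 is a methylene end. Between these two termini lie C6 and C1. In the second molecule, C7 is the carbon of an aldehyde group, double-bonded to O9, and a methylene group links C7 to the ester group. Reading across the arrow, two bonds must form, C5-C7 and C8-O9, and a six-membered ring containing O9 closes. C7-O9 drops to a single bond, C5-C6 drops to a single bond, C1-C8 drops to a single bond, and C6-C1 rises to a double bond. As drawn, from left to right, this step is a hetero-Diels-Alder reaction of a diene with a heterodienophile.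

The saddle point and the minima on both sides were optimised at B3LYP-D3(BJ)/def2-SVP. At that saddle point the reacting atoms form a ring of six atoms, and the shape is exo, with the carbonyl group on C5 turned s-trans to the C5-C6 bond. At the other two levels nothing is reoptimised, and each is a single point on those structures. How high is the barrier of this one saddle point at each level? What does B3LYP/6-31G(d) do to the number, and what does M06-2X/def2-TZVP do? The discussion concerns these levels and this step alone, and it offers no ranking of them.

Unless something else is named, barriers are counted from the separated molecules and given in electronic energy, in the gas phase, at B3LYP-D3(BJ)/def2-SVP. Each shift starts from the level of the geometry. From B3LYP-D3(BJ)/def2-SVP to B3LYP/6-31G(d)//B3LYP-D3(BJ)/def2-SVP the barrier, counted from the separated molecules, rises by 10.7 kcal/mol; both barriers are in electronic energy in the gas phase. For the remaining level, from B3LYP-D3(BJ)/def2-SVP to M06-2X/def2-TZVP//B3LYP-D3(BJ)/def2-SVP the barrier, counted from the separated molecules, rises by 6.7 kcal/mol; both barriers are in electronic energy in the gas phase.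

Now the barriers themselves. Level after level on the same structures (the saddle point and the minima on both sides, from B3LYP-D3(BJ)/def2-SVP), the barrier in electronic energy above the separated molecules in the gas phase reads 15.4 kcal/mol at B3LYP-D3(BJ)/def2-SVP, 26.1 kcal/mol at B3LYP/6-31G(d) and 22.1 kcal/mol at M06-2X/def2-TZVP.

The two ends of the step remain. The calculation at the level of the geometry assigns the step a reaction energy of -24.9 kcal/mol at B3LYP-D3(BJ)/def2-SVP in the gas phase, in electronic energy, between the separate, relaxed molecules of the two sides. Next comes a reaction energy of -15.0 kcal/mol at B3LYP/6-31G(d)//B3LYP-D3(BJ)/def2-SVP in the gas phase, in electronic energy, between the separate, relaxed molecules of the two sides. The last entry is a reaction energy of -26.3 kcal/mol at M06-2X/def2-TZVP//B3LYP-D3(BJ)/def2-SVP in the gas phase, in electronic energy, between the separate, relaxed molecules of the two sides.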